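Which ring of atoms carries the change in `C[C:6](O)=[O:2].C/[CH:7]=[CH:1]\N>>C[C:6]1(O)[O:2][CH:7](C)[CH:1]1N`? At the saddle point the reacting atoms C6, O2, C7 and C1 form a ring of four atoms.

The class of this step gathers steps that start from two molecules, drawn from a public data set and recomputed at one level, in each of which, as here, a carbon-carbon bond forms, a carbon-oxygen bond forms, a carbon-carbon double bond becomes a single bond and a carbon-oxygen double bond becomes a single bond. Membership goes by the changing bonds and by which of them share an atom, not by what else the molecules bear; the largest member has 10 non-hydrogen atoms.

What are the two molecules? The first, `C[C:6](=[O:2])O`, is acetic acid. Its carbonyl carbon C6 bears a methyl group and a hydroxyl group and is double-bonded to O2, which bears nothing further. The second, `C/[CH:7]=[CH:1]\N`, is a three-carbon chain with a double bond between C7 and C1. C7 bears a methyl group and a hydrogen, C1 bears an amino group and a hydrogen, and the methyl and amino groups are drawn cis across that double bond.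

Which bonds change between these atoms? C6-C1 forms, joining the carbonyl carbon to the carbon with the amino group. O2-C7 forms, joining the carbonyl oxygen to the carbon with the methyl group. C1-C7 drops to a single bond, and C6-O2 drops to a single bond.

What is new in the product? The product, `C[CH:7]1[O:2][C:6](C)(O)[CH:1]1N`, is an oxetane, its ring holding O2 and three carbons. C6, once a carbonyl carbon, is now a ring carbon with four single bonds, and O2 is now a ring oxygen between C6 and C7.

B3LYP-D3(BJ)/def2-SVP, gas phase, for energies, geometries and harmonic frequencies alike; in this class two molecules meet at the saddle point, and both barriers count from the separated molecules. The energy that vibrations keep at absolute zero, the zero-point energy, differs between starting point and saddle point: that difference is added to the electronic barrier. +0.6 kcal/mol: that is the correction of this step, whose barrier is 62.7 kcal/mol in electronic energy and 63.3 kcal/mol with zero-point energy. Over 181 counted steps of the class: a median correction of +1.0 kcal/mol, +0.1 kcal/mol to +2.0 kcal/mol for four in five; this step's correction lies inside that range. An estimate for a further step of the class: its electronic barrier and 1.0 kcal/mol on top, give or take 1.0 kcal/mol; at least four counted steps in five bear that out. Here: 62.7 kcal/mol plus 1.0 kcal/mol makes 63.7 kcal/mol, against 63.3 kcal/mol computed: 0.4 kcal/mol apart, inside the margin.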